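The question: what happens to the bonds of the anion along the step `N#Cc1ccc([C:9](=O)[O:7][N-:5][C:8](=O)[CH3:2])cc1>>O=[C:8]=[N:5][CH3:2].N#Cc1ccc([C:9](=O)[O-:7])cc1`, where does its transition state lie, and how high is its barrier?

On the left, N5 carries the formal negative charge and has two neighbours. One is C8, a carbonyl carbon that also bears the methyl carbon C2. The other is O7, which is bonded to C9, a second carbonyl carbon, and C9 sits on a benzene ring that also carries a cyano group. On the right stand two species. In `[CH3:2][N:5]=[C:8]=O` the methyl carbon C2 is bonded to N5, and N5 is joined by a double bond to C8, which keeps its oxygen. In `N#Cc1ccc([C:9](=O)[O-:7])cc1` O7 is a carboxylate oxygen with the negative charge, still bonded to C9, and the ring and its cyano group are unchanged. Comparing the two sides, one bond forms and two break: C2-N5 forms, C2-C8 breaks and N5-O7 breaks. C2 passes from C8 to N5, and C8-N5 rises to a double bond.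

The step drawn here, read from left to right, is a Lossen rearrangement of an O-acyl hydroxamate anion to an isocyanate and a carboxylate ion.

Barriers are counted from the minimum at the reactant end of the path; unless something else is named they are given in electronic energy, in a conductor-like polarizable continuum model of water, at B3LYP-D3(BJ)/ma-def2-SVP (with p functions on hydrogen); the geometries were optimised in that medium too. The bond orders are of Wiberg's kind, in the IAO basis.

In the calculation, with the eye on C2, N5 and O7, 2% into the stretch of the path in which the bonds change, the electronic energy at B3LYP-D3(BJ)/ma-def2-SVP (with p functions on hydrogen) in a conductor-like polarizable continuum model of water stands at 10.2 kcal/mol above the minimum at the reactant end of the path; C2-N5 is 2.35 Å long (bond order 0.03), C2-C8 is 1.55 Å long (0.94), N5-O7 is 1.63 Å long (0.79).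

Where along this stretch does the transition state lie? The transition state lies at 44% of the stretch of the path in which the bonds change.

How high does it stand? The calculation finds a barrier in electronic energy above the minimum at the reactant end of the path at B3LYP-D3(BJ)/ma-def2-SVP (with p functions on hydrogen) in a conductor-like polarizable continuum model of water that comes to 26.6 kcal/mol. Beside it stands a barrier in electronic energy above the minimum at the reactant end of the path at ωB97M-V/def2-TZVP//B3LYP-D3(BJ)/ma-def2-SVP (with p functions on hydrogen) in a conductor-like polarizable continuum model of water that comes to 27.8 kcal/mol.

How far have C2-N5, C2-C8 and N5-O7 come at that point? The three forming and breaking bonds have made 49% of their change in bond order at the transition state, on average: by that measure (under 40% early, over 60% late) it is central; where it lies on the way, in per cent of the stretch, is another measure.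

Of these bonds, which stands further along at the transition state? N5-O7 is further along than C2-N5 at the transition state, and at the transition state, N5-O7 is further along than C2-C8.

Do C2-N5, C2-C8 and N5-O7 change together or one after the other? Along the path C2-N5 lags behind N5-O7, and along the path C2-C8 lags behind N5-O7.

At which places in the stretch does each of them pass the middle of its change? N5-O7 is half changed at 31% of the stretch of the path in which the bonds change, C2-C8 is half changed at 50% of that stretch, and C2-N5 is half changed at 55% of that stretch.

The path has a single stage.

Now the eye goes to C2 and N5 once more: 75% into the stretch of the path in which the bonds change, the electronic energy at B3LYP-D3(BJ)/ma-def2-SVP (with p functions on hydrogen) in a conductor-like polarizable continuum model of water stands at 4.8 kcal/mol above the minimum at the reactant end of the path; C2-N5 is 1.71 Å long (bond order 0.74), C2-C8 is 1.96 Å long (0.17), N5-O7 is 2.50 Å long (0.01).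

At 75% of that stretch the path is not yet at its end: the energy there lies 41.8 kcal/mol above the minimum at the product end of the path. The calculation gives a reaction energy of -37.0 kcal/mol in electronic energy between the minima at the two ends of the path at B3LYP-D3(BJ)/ma-def2-SVP (with p functions on hydrogen) in a conductor-like polarizable continuum model of water.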